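Start with what the drawing of `c1cncc([C:8]2=[CH:7][CH:3]=[CH:2][C@H:1]2[SiH3:4])c1` can tell. The carbon ring has five members. C1 carries the silyl group and a hydrogen, and it has four single bonds. One ring neighbour of C1 is C8, which carries the pyridine ring. The other ring neighbour is C2, which carries a hydrogen. C8-C7 and C3-C2 are drawn as double bonds.

The silyl group has two neighbouring carbons to move to, and each move is a separate path. Path 2 goes to the substituted carbon: `c1cncc([C:8]2=[CH:7][CH:3]=[CH:2][C@H:1]2[SiH3:4])c1>>c1cncc([C@@:8]2([SiH3:4])[CH:1]=[CH:2][CH:3]=[CH:7]2)c1`. Here Si4-C8 forms and Si4-C1 breaks. In the same step C1-C2 rises to a double bond, C7-C3 rises to a double bond, and C8-C7 and C3-C2 each drop to a single bond. The product `[SiH3]C1(c2cccnc2)C=CC=C1` holds silicon and the pyridine ring on one carbon.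

Path 1 goes to the carbon that bears hydrogen: `c1cncc([C:8]2=[CH:7][CH:3]=[CH:2][C@@H:1]2[SiH3:4])c1>>c1cncc([C:8]2=[CH:1][C@@H:2]([SiH3:4])[CH:3]=[CH:7]2)c1`. This path is drawn from the mirror image of the reactant shown earlier, but either enantiomer can take either path. Here Si4-C2 forms and Si4-C1 breaks. C1-C8 and C3-C7 each rise to a double bond, while C2-C3 and C7-C8 each drop to a single bond. The product `[SiH3:4][C@H:2]1[CH:3]=[CH:7][C:8](c2cccnc2)=[CH:1]1` keeps the pyridine ring on C8 and has silicon on C2.

The drawings stop there, and several things remain open. What are the two silicon-carbon distances at each saddle point? How high is each barrier? Which path has the lower one, and by how much? Does the reaction energy of each path differ as well?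

Take the distances, beginning with path 2, where silicon bridges C1 and C8. Si4-C8 at the transition state of path 2, 2.16 Å, and Si4-C1, 2.18 Å, are about the same. The same question goes to path 1, where silicon bridges C1 and C2. There, Si4-C2 at the transition state of path 1, 2.14 Å, and Si4-C1, 2.16 Å, are about the same.

Distances place the silicon atom, and the heights of the two saddle points are a separate matter. Before any height can be trusted, its terms have to be stated: what follows is electronic energy at ωB97M-V/def2-TZVP on geometries from B3LYP-D3(BJ)/def2-SVP in the gas phase, with each barrier counted from the reactant at its lowest located minimum, wherever nothing else is named. On those terms, from path 2 to path 1 the barrier in electronic energy above the reactant at its lowest located minimum at ωB97M-V/def2-TZVP//B3LYP-D3(BJ)/def2-SVP in the gas phase goes down by 2.1 kcal/mol, from 14.6 kcal/mol to 12.5 kcal/mol. Does the calculation then separate the two? It does: path 1 is favoured over path 2, of the paths computed.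

What distinguishes the two saddle points? To ask how far the bonds have changed, a measure is needed, and bond orders are Wiberg bond orders in the IAO basis, at B3LYP-D3(BJ)/def2-SVP. Along each path, the transition state is central in both paths. Set side by side, the two paths are about the same in the Si4-C1 distance, the mean share of their change in bond order that the two forming and breaking bonds have made and the synchronicity, all at the transition state.

What remains different can be read from the drawings. The receiving carbon on path 2 is C8, with the pyridine ring on it, and that carbon ends with four single bonds and no hydrogen. The receiving carbon on path 1 is C2, which keeps its hydrogen, and C8 keeps a double bond, now to C1.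

How do the two products stand against the reactant? The reaction energy in electronic energy between the reactant and the product, each at its lowest located minimum at ωB97M-V/def2-TZVP//B3LYP-D3(BJ)/def2-SVP in the gas phase on path 2, 5.5 kcal/mol, is higher than that on path 1, 0.6 kcal/mol.

One check remains for a sceptic: what do the two barriers look like at the level of the geometries? The barrier in electronic energy above the reactant at its lowest located minimum at B3LYP-D3(BJ)/def2-SVP in the gas phase on path 2, 17.2 kcal/mol, is higher than that on path 1, 14.7 kcal/mol.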